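Question: what does the step `N#Cc1ccc([CH2:8][CH2:7][O:9][CH:2]=[O:5])cc1>>N#Cc1ccc([CH:8]=[CH2:7])cc1.[O:9]=[CH:2][OH:5]` do to its bonds, and what barrier does the calculation give for it?

The step drawn here, read from left to right, is an ester pyrolysis (syn elimination of an acid from a carboxylic or carbonic ester).

The reactant `N#Cc1ccc([CH2:8][CH2:7][O:9][CH:2]=[O:5])cc1` is a formate ester that carries a two-carbon chain on a benzene ring. C8 is the methylene carbon attached directly to the ring, and it bears H8 and a second hydrogen. Its neighbour C7 is the methylene carbon that bears the ester oxygen O9. O9 is joined to the formyl carbon C2, which bears one hydrogen and the carbonyl oxygen O5. The ring carbon that holds C8 stands para to the ring carbon that holds the cyano group, and no bond of the ring or of the cyano group is on the list of changes.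

Six bonds change. H8-C8 breaks and H8-O5 forms: H8 passes from C8 to the carbonyl oxygen O5. C7-O9 breaks, and this parts the chain from the formyl unit. C8-C7 rises to a double bond. O9-C2 rises to a double bond, and C2-O5 drops to a single bond. At the saddle point the reacting atoms H8, C8, C7, O9, C2 and O5 form a ring of six atoms.

One molecule gives two. In `[CH2:7]=[CH:8]c1ccc(C#N)cc1` the benzene ring now bears a vinyl group, with one hydrogen on C8 and two on C7. In `[O:9]=[CH:2][OH:5]` C2 still bears its hydrogen, O9 is the carbonyl oxygen and O5 bears the former H8.

Electronic energies in the gas phase, barriers from the reactant at its lowest located minimum; both levels on geometries from B3LYP-D3(BJ)/def2-SVP.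

-1.4 kcal/mol: by so much this step's barrier moves from M06-2X/def2-TZVP, 50.8 kcal/mol, to ωB97M-V/def2-TZVP, 49.4 kcal/mol.

The 95 steps of its class computed alike show -2.4 kcal/mol in the median for that change, eight of ten between -2.8 kcal/mol and -1.7 kcal/mol: this step lies over the upper end of that span.

A next step of this class computed alike: its barrier at M06-2X/def2-TZVP plus the class's median, give or take 0.7 kcal/mol, is what to expect at ωB97M-V/def2-TZVP: it held in eight of ten or more of these steps.

For this step the sum is 48.4 kcal/mol and the barrier at ωB97M-V/def2-TZVP 49.4 kcal/mol: 1.0 kcal/mol apart, outside the allowance; without the median added the miss is 1.4 kcal/mol; this step is itself among the 95 steps counted.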